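Which groups sit at the reacting atoms? In `O=[N+]([O-])c1cccc(/[N:9]=[CH:4]/[O:3][c:2]2ccccc2)c1>>O=[N+]([O-])c1cccc([N:9]([CH:4]=[O:3])[c:2]2ccccc2)c1`, the left side has an unsubstituted phenyl ring bonded through its carbon C2 to O3, and a ring bearing a nitro group bonded to N9.

As drawn, from left to right, this step is a Chapman rearrangement.

What is each molecule? The left side is an aryl formimidate, with C4 as its one-carbon centre bearing a single hydrogen. The right side is a tertiary formamide whose nitrogen, N9, carries two aryl rings.

Which bond is new on the product side? C2-N9 forms, and the phenyl ring is now attached to nitrogen through the same carbon that held it to oxygen.

Which bond is gone? C2-O3 breaks, and O3 carries no aryl ring on the product side.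

What becomes of the link through C4? O3-C4 rises to a double bond, the carbonyl of the formyl group. C4-N9 drops to a single bond.

How are the two atoms at the ends of that link placed? The atom losing the phenyl ring and the atom gaining it, O3 and N9, stand on one carbon, C4.

What sits beside the aryl carbons at the reacting atoms? The two ring carbons flanking C2 each carry hydrogen. The two ring carbons flanking the carbon bonded to N9 also carry hydrogen, and the nitro group stands meta to N9, with one ring carbon between its own carbon and that one.

A single level serves throughout, B3LYP-D3(BJ)/def2-SVP in the gas phase, for geometries and harmonic frequencies too; throughout this class one molecule becomes another; both reaction energies are differences between the reactant and the product, each at its lowest located minimum, product side less reactant side; each species counts as an ideal gas at 1 atm, 298.15 K.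

The electronic reaction energy of this step, -17.8 kcal/mol, becomes -16.6 kcal/mol in free energy: the correction amounts to +1.2 kcal/mol.

+0.9 kcal/mol is the entropy term by itself: with the count of molecules unchanged, translation carries over and rotation nearly so; the rest of the correction, +0.3 kcal/mol, is zero-point energy and thermal enthalpy.

Class aside, over 14,077 computed steps in which one molecule becomes another, none larger than 26 non-hydrogen atoms, the corrections have their median at 0.0 kcal/mol; -1.7 kcal/mol to +2.8 kcal/mol holds four in five; for a step whose class is not counted, that gives: the electronic reaction energy as it stands, margin 2.8 kcal/mol.

Within the class, over 151 counted steps, the correction has its median at +1.0 kcal/mol; +0.4 kcal/mol to +1.9 kcal/mol holds four of five; the step told here stands inside that range.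

Knowing the class sharpens the estimate: add 1.0 kcal/mol to the electronic reaction energy of a further step to reach the one in free energy, margin 0.9 kcal/mol (how far that range reaches from its median); a margin here is on the correction alone, not on the reaction energy's own accuracy.

This step by the coarser rule: -17.8 kcal/mol unchanged, against -16.6 kcal/mol from the calculation, a gap of 1.2 kcal/mol, inside that rule's margin of 2.8 kcal/mol.

With the class known, -17.8 kcal/mol plus 1.0 kcal/mol comes to -16.8 kcal/mol, which leaves 0.2 kcal/mol to the computed -16.6 kcal/mol, inside the class's margin of 0.9 kcal/mol; here the class's rule comes nearer.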